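How far along its path does the saddle point of this step lie, and where does that stand among steps of its kind?

At the reactant end of the path, before any bond has started to change, there are two separate molecules, the pyrone `Cc1ccc(=O)oc1` and the alkyne `C#Cc1ncco1`, and the step joins them into one: `C[c:9]1[cH:3][cH:5]c(=O)o[cH:1]1.c1coc([C:6]#[CH:8])n1>>C[C:9]1=[CH:3][C@H:5]2C(=O)O[C@@H:1]1[C:6](c1ncco1)=[CH:8]2`. The step drawn here, read from left to right, is a Diels-Alder reaction of a 2-pyrone with an alkyne.

Take the pyrone. It is a six-membered ring that holds one ring oxygen and one ring carbonyl group. Going round the ring, the atoms are C9, C3, C5, the carbonyl carbon, the ring oxygen and C1, and C1 is bonded back to C9. Drawn with localised bonds, C5-C3 and C9-C1 are the double bonds, and C3-C9 is the single bond between them.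

The reacting ends of this unit are C5 and C1. C5 carries one hydrogen and is bonded to the carbonyl carbon. C1 carries one hydrogen and is bonded to the ring oxygen. C9, the neighbour of C1, carries the methyl group, and C3 carries a hydrogen.

Now the alkyne. Its two reacting atoms are C6 and C8, joined by the triple bond. C8 is the terminal carbon and carries one hydrogen. C6 carries the oxazole ring, a five-membered ring with one oxygen and one nitrogen, attached through the ring carbon that is bonded to both of them.

Two bonds form in this step: C5-C8 and C1-C6. The hydrogen-bearing alkyne carbon thus bonds to the pyrone carbon next to the carbonyl group, and the oxazole-bearing alkyne carbon bonds to the pyrone carbon next to the ring oxygen. No bond breaks. C5-C3 drops to a single bond, C9-C1 drops to a single bond, and C3-C9 rises to a double bond. C6-C8 goes from a triple bond to a double bond.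

In the product, C5, C3, C9, C1, C6 and C8 make up a new ring with its double bonds at C3-C9 and C6-C8. The carbonyl carbon and the ring oxygen remain as an ester bridge between C5 and C1. The methyl group stays on C9 and the oxazole ring stays on C6.

At B3LYP-D3(BJ)/def2-SVP in the gas phase: electronic energies, counted from the complex of the two partners; a bond's progress is the share made of its change in Wiberg bond order between the path's two ends. This step's barrier is 21.9 kcal/mol and its reaction energy -37.2 kcal/mol. The saddle point has C5-C8 at 2.27 Å (bond order 0.31) and C1-C6 at 2.21 Å (bond order 0.32). The 234 steps of its class, computed alike, have a median of 33% for how far the two forming bonds have come at the saddle point, and eight of ten lie between 31% and 35%; here it is 32% on the mean: this step lies at the lower edge of that span, within a point of its end. Up to a reaction energy of -32.0 kcal/mol, their median, these steps make up the more downhill half, with saddle points at a median of 32%; the other half at 34%: in this class the bonds have come less far at the saddle points of the more downhill steps; this step is of the more downhill half. Three classes, computed alike and ordered by their median reaction energies, each with that median and, behind it, the median of how far the bonds have come at its saddle points: a gas-phase four-centre addition of a single alcohol molecule across the two carbons of a ketene, 31 steps: -38.8 kcal/mol, 46%; this step's class, 234 steps: -32.0 kcal/mol, 33%; a ring opening of an aziridine to an azomethine ylide, 51 steps: -1.2 kcal/mol, 58%. In this step's class the bonds have come within 2 points of the class's median in eight of ten or more of the steps: so much to allow for on a next step of the class; less far the more downhill that next step is. At the more reliable ωB97M-V/def2-TZVP the median reaction energy for the ring opening of an aziridine to an azomethine ylide would be about +7 kcal/mol in place of -1.2 kcal/mol, so over half of the steps counted for it are uphill, not downhill.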